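`O=C(C(F)(F)F)[C@@H:7]1[CH:1]=[CH:5][CH2:3][O:8][S@:9]1=O`

C7-S9 and C3-O8 are the two bonds that have to break in `O=C(C(F)(F)F)[C@@H:7]1[CH:1]=[CH:5][CH2:3][O:8][S@:9]1=O>>O=C(C(F)(F)F)/[CH:7]=[CH:1]/[CH:5]=[CH2:3].O=[S:9]=[O:8]`. The reactant `O=C([C@@H]1C=CCO[S@]1=O)C(F)(F)F` gives the diene `C=C/C=C/C(=O)C(F)(F)F` and sulfur dioxide, `O=S=O`.

The step drawn here, read from left to right, is a retro-hetero-Diels-Alder loss of sulfur dioxide from a sultine to a diene.

Does any new connection appear between atoms that were apart? None is drawn. Every atom of the products already has its neighbours in the reactant, and the step only cuts the ring open at two places and releases one small molecule.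

What does that ring look like? Starting from C7, it runs through C1, C5, C3, O8 and S9 and closes back on C7. C1 and C5 share its one carbon-carbon double bond. C3 is a methylene carbon between C5 and O8. O8 links C3 to the sulfur S9, and S9 carries a second oxygen outside the ring by a double bond. C7 and S9 are both drawn as stereocentres. Neither product has a stereocentre.

What sits on the reacting atoms? C7 bears one hydrogen and a trifluoroacetyl group, a ketone carbonyl with a trifluoromethyl group on its far side. That group is drawn alike on both sides of the reaction. C1 and C5 bear one hydrogen each, and C3 bears two. Of the two carbons that give up a bond, C7 carries the acyl group and C3 carries hydrogens alone.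

What becomes of the carbon chain? As drawn, C7-C1 rises to a double bond, C1-C5 drops to a single bond, and C5-C3 rises to a double bond. The chain from C7 to C3 thus has one double bond in the reactant and two in the diene. C3 becomes the methylene end of the diene, and C7 the end that bears the acyl group. The diene is drawn trans at C7-C1, with the acyl group and C5 on opposite sides.

What becomes of the sulfur? O8-S9 rises to a double bond. The oxygen already doubly bonded to S9 stays there, and S9 leaves with both oxygens as sulfur dioxide.

What shape do the reacting atoms take on the way? At the saddle point C7, C1, C5, C3, O8 and S9 form a ring of six atoms. The shape is exo and s-cis: the non-reacting carbonyl group on C7 has its oxygen on the same side of its bond to C7 as the forming double bond C7-C1.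

Counted from the minimum at the reactant end of the path, the energies are electronic, at B3LYP-D3(BJ)/def2-SVP in the gas phase; how far a bond has come is measured by the share made of its change in Wiberg bond order from end to end of the path.

12.0 kcal/mol is the barrier, +0.4 kcal/mol the reaction energy.

At the saddle point C7-S9 measures 2.50 Å (bond order 0.29) and C3-O8 measures 1.88 Å (bond order 0.46).

On the mean the two breaking bonds have come 55% of their way at the saddle point; the 276 steps of its class computed alike show a median of 55%, eight of ten between 53% and 57%: this step lies inside that span.

Up to a reaction energy of +7.3 kcal/mol, their median, these steps make up the less uphill half, with saddle points at a median of 54%; the other half at 56%: in this class the bonds have come less far at the saddle points of the less uphill steps; this step is of the less uphill half.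

Three classes computed alike, in the order of their median reaction energies, each with that median and with the median of how far the bonds have come at its saddle points: a 1,3-dipolar cycloaddition of a nitrile sulfide to an alkene, 789 steps: -35.1 kcal/mol, 27%; a 1,4-shift of a hydrogen from the syn alkyl group of a carbonyl oxide to its end oxygen, 54 steps: -17.3 kcal/mol, 44%; this step's class, 276 steps: +7.3 kcal/mol, 55%.

Eight of ten or more of the steps of this step's class keep within 2 points of its median; allow for as much on a next step of the class; less far the less uphill that next step is. The def2-SVP basis is too small for the bonds of oxidised sulfur. On the same geometries the more reliable ωB97M-V/def2-TZVP gives this step a reaction energy of -3.0 kcal/mol. In electronic energy the step is therefore downhill, not uphill. ωB97M-V/def2-TZVP also gives this step a barrier of 18.3 kcal/mol, though it may overshoot there. At ωB97M-V/def2-TZVP the median reaction energy for the 1,3-dipolar cycloaddition of a nitrile sulfide to an alkene would be about -45 kcal/mol in place of -35.1 kcal/mol.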